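Notes to self: one saddle point, several barriers. Start with the drawing: `C[S@:5](=[O:9])[CH2:7]/[CH:2]=[CH:8]/c1cccc([N+](=O)[O-])c1>>C[S:5][O:9][C@H:8](c1cccc([N+](=O)[O-])c1)[CH:2]=[CH2:7]`. On the left, S5 carries a methyl group and the oxygen O9, and its third bond goes to the methylene carbon C7. C7 sits next to C2, and C2 is double-bonded to C8. C8 bears the aryl ring, which has a nitro group in the meta position. On the right, C8 carries O9, O9 is bonded to the sulfur with its methyl group, and C2 and C7 make up a terminal vinyl group. So C8-O9 forms and C7-S5 breaks. C2-C7 rises to a double bond, while C8-C2 and S5-O9 each drop to a single bond. At the transition state the reacting atoms form a ring of five atoms.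

The step drawn here, read from left to right, is a [2,3]-sigmatropic rearrangement of an allylic sulfoxide or selenoxide (the Mislow-Evans type).

The forecaster reasoned that conjugation of the alkene with the aryl ring stabilized the reactant and was lost in the product. It judged the sulfur-oxygen single bond of the product weaker than the sulfur-oxygen double bond of the reactant. It concluded that the product was the higher-energy isomer. The product should therefore lie above the reactant. It expected the lost conjugation to raise the barrier somewhat.

Time for energies. What follows is electronic energy at ωB97M-V/def2-TZVP on geometries from B3LYP-D3(BJ)/def2-SVP in the gas phase, with each barrier counted from the reactant at its lowest located minimum, wherever nothing else is named. In the calculation, the step has a barrier that comes to 25.0 kcal/mol in electronic energy above the reactant at its lowest located minimum at ωB97M-V/def2-TZVP//B3LYP-D3(BJ)/def2-SVP in the gas phase. The blind forecast of 24.0 kcal/mol for the barrier in electronic energy above the reactant at its lowest located minimum at ωB97M-V/def2-TZVP//B3LYP-D3(BJ)/def2-SVP in the gas phase lies 1.0 kcal/mol under the calculated value and counts as a hit.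

Now one kind of energy at a time. With zero-point energy included, the step has a barrier that comes to 24.0 kcal/mol in electronic energy with zero-point energy above the reactant at its lowest located minimum at ωB97M-V/def2-TZVP//B3LYP-D3(BJ)/def2-SVP in the gas phase. The barrier, counted from the reactant at its lowest located minimum, moves by 1.0 kcal/mol when electronic energy with zero-point energy takes the place of electronic energy at B3LYP-D3(BJ)/def2-SVP in the gas phase: the two values count as about the same. Enthalpy comes next, and the step shows a barrier that comes to 23.8 kcal/mol in enthalpy above the reactant at its lowest located minimum at ωB97M-V/def2-TZVP//B3LYP-D3(BJ)/def2-SVP in the gas phase. The barrier, counted from the reactant at its lowest located minimum, falls by 1.2 kcal/mol when enthalpy takes the place of electronic energy at B3LYP-D3(BJ)/def2-SVP in the gas phase. Harmonic free energy then gives a barrier that comes to 24.2 kcal/mol in free energy (harmonic, 1 atm) above the reactant at its lowest located minimum at ωB97M-V/def2-TZVP//B3LYP-D3(BJ)/def2-SVP in the gas phase. The barrier, counted from the reactant at its lowest located minimum, moves by 0.8 kcal/mol when free energy (harmonic, 1 atm) takes the place of electronic energy at B3LYP-D3(BJ)/def2-SVP in the gas phase: the two values count as about the same.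

The treatment of low modes after Grimme gives each vibration an entropy between that of a harmonic oscillator and that of a free rotor, closer to the rotor the softer the vibration, while zero-point energy and enthalpy stay harmonic. Under that treatment the step has a barrier that comes to 24.2 kcal/mol in free energy (low modes after Grimme, 1 atm) above the reactant at its lowest located minimum at ωB97M-V/def2-TZVP//B3LYP-D3(BJ)/def2-SVP in the gas phase.

The standard state is the last thing to change. Harmonic modes with the new standard state give a barrier that comes to 24.2 kcal/mol in free energy (harmonic, 1 M) above the reactant at its lowest located minimum at ωB97M-V/def2-TZVP//B3LYP-D3(BJ)/def2-SVP in the gas phase. The low-mode treatment with that standard state gives a barrier that comes to 24.2 kcal/mol in free energy (low modes after Grimme, 1 M) above the reactant at its lowest located minimum at ωB97M-V/def2-TZVP//B3LYP-D3(BJ)/def2-SVP in the gas phase.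

Now the zero of the count. Taken from the other starting point, the step has a barrier that comes to 25.0 kcal/mol in electronic energy above the minimum at the reactant end of the path at ωB97M-V/def2-TZVP//B3LYP-D3(BJ)/def2-SVP in the gas phase.

Last, where the step leads. The step ends with a 3.3 kcal/mol reaction energy in electronic energy between the reactant and the product, each at its lowest located minimum at ωB97M-V/def2-TZVP//B3LYP-D3(BJ)/def2-SVP in the gas phase. The blind forecast of 8.0 kcal/mol for the reaction energy in electronic energy between the reactant and the product, each at its lowest located minimum at ωB97M-V/def2-TZVP//B3LYP-D3(BJ)/def2-SVP in the gas phase lies 4.7 kcal/mol over the calculated value. Its path shows a 3.4 kcal/mol reaction energy in electronic energy between the minima at the two ends of the path at ωB97M-V/def2-TZVP//B3LYP-D3(BJ)/def2-SVP in the gas phase. The same path also has a -4.9 kcal/mol reaction energy in electronic energy between the minima at the two ends of the path at B3LYP-D3(BJ)/def2-SVP in the gas phase.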